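I begin with the structure as drawn. `n1cc(C(N)=O)c([NH:5][C@@H:8]2[CH2:6][CH2:4][CH2:1][C@@H:3]([CH2:2]2)[O:7]C)nc1N[C@H]1CC[C@@H](CC1)OC` I enter at the methoxy group on the first cyclohexane ring. I cross that ring to the carbon opposite, which holds an amine nitrogen. That nitrogen leads to the pyrimidine, at the carbon between the ring nitrogens. Both energies and geometries rest on OrbMol v2, which is a neural network potential. I go on around the pyrimidine. I pass the carbon with the primary amide, and its neighbour carries N5. N5 keeps a hydrogen and bonds to C8 of the second cyclohexane ring. This ring is the moving part: C3-C1-C4-C6-C8-C2. C8 holds N5, C3 holds O7, and only C2 lies between them. O7 carries a methyl group. C1, C4 and C6 hold hydrogens alone. The motion is a cyclohexane ring passing out of its chair. Now I put my questions. Which way do O7 and N5 point at the start? What shape does the ring reach? How far does its pucker move? How much energy does the climb cost, and where does the step end? The potential imitates ωB97M-V/def2-TZVPD. I take the shapes first. The chair is the one in which O7 on C3 is equatorial and N5 on C8 is equatorial. The ring starts as a chair and finishes as a twist-boat. The total pucker of the ring reads 0.60 Å at the transition state, against 0.58 Å in the chair and 0.77 Å in the twist-boat. Now I turn to the energies. The zero is the first minimum, in gas-phase electronic energy, save where noted. The climb passes a saddle point 10.3 kcal/mol above the start in electronic energy, and I set 11.0 kcal/mol as the free energy of activation at 298 K (Grimme's treatment of low modes) beside it. The path was followed from a single initial conformer. The step ends 5.1 kcal/mol above its start in electronic energy. The free energy of the step at 298 K comes to 5.4 kcal/mol. I also note 5.2 kcal/mol in electronic energy for the reverse step. The other chair lies beyond this step and was left out.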